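In `FC(F)(F)[C:1]#[N+:7][S-:2].CC[C:3](C1CC1)=[O:6]>>CC[C@:3]1(C2CC2)[S:2][N:7]=[C:1](C(F)(F)F)[O:6]1` the bonds to make are C1-O6 and S2-C3, and the bonds to cut back are C1-N7 and O6-C3. As drawn, from left to right, this step is a 1,3-dipolar cycloaddition of a nitrile sulfide to a carbonyl group.

Start with what goes into the flask. The first molecule, `FC(F)(F)[C:1]#[N+:7][S-:2]`, is the nitrile sulfide: a chain of three atoms, C1, N7 and S2, with a triple bond drawn between C1 and N7, a formal plus charge on N7 and a formal minus charge on S2. C1 carries the trifluoromethyl group. N7 and S2 carry no groups at all. The second molecule, `CC[C:3](=[O:6])C1CC1`, is an ethyl cyclopropyl ketone. Its carbonyl carbon, C3, has a double bond to O6, an ethyl group attached through its methylene end, and a cyclopropyl group. C3 carries no hydrogen.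

Now go through the bonds the way you do at the drawing board. C1-O6 forms: the carbonyl oxygen ties onto the nitrile carbon, the carbon with the trifluoromethyl group. S2-C3 forms: the sulfur end of the chain ties onto the carbonyl carbon, the carbon with the ethyl and cyclopropyl groups. C1-N7 drops to a double bond. O6-C3 drops to a single bond. The link between nitrogen and sulfur is drawn as a single bond in the product. Nothing comes apart here: two molecules become one, and every atom of both ends up in it.

The product, `CC[C@@:3]1(C2CC2)[O:6][C:1](C(F)(F)F)=[N:7][S:2]1`, has a new five-membered ring, made of two carbons, one oxygen, one nitrogen and one sulfur. The formal charges of the chain are gone from the drawing. In the product C3 has four different neighbours: sulfur, oxygen, the ethyl group and the cyclopropyl group. That makes it a stereocentre, and the product is drawn as one of its two mirror forms. C1 now stands between O6 and N7 and still holds the trifluoromethyl group. The cyclopropyl group keeps its three-membered ring in the drawn product.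

Energies are electronic, at B3LYP-D3(BJ)/def2-SVP in the gas phase, counted from the complex of the two partners; how far a bond has come means the share made of its change in Wiberg bond order between the path's two ends. 11.0 kcal/mol up to the saddle point, -26.7 kcal/mol from end to end of the path. At the saddle point C1-O6 measures 1.88 Å (bond order 0.35) and S2-C3 measures 2.82 Å (bond order 0.24). 30%: so far, on the mean, the two forming bonds have come at the saddle point; over 56 steps of the class, computed alike, the median is 32%, and the middle eight tenths run from 29% to 34%: this step lies at the lower edge of that span, within a point of its end. These steps split at their median reaction energy, -23.5 kcal/mol: the more downhill half has its saddle points at a median of 31%, the other half at 32%: within a point of each other: in this class the two halves do not part; this step is of the more downhill half. Taken class by class, 154 classes computed alike: the classes' saddle points lie at a median of 26% in the third with the most downhill median reaction energies (-108.0 kcal/mol to -35.0 kcal/mol), 39% in the middle third, 51% in the third at the uphill end (-10.0 kcal/mol to +38.3 kcal/mol); this step's class, at -23.5 kcal/mol, belongs to the middle third; for related steps textbooks know this direction, the more downhill the earlier the saddle point, as the Hammond postulate. On a next step of this step's class allow for 3 points to either side of the class's median: eight of ten or more of its steps lie within that. With the geometries unchanged, a better level, ωB97M-V/def2-TZVP, gives this step a reaction energy of -36.9 kcal/mol. At ωB97M-V/def2-TZVP the median reaction energy for this step's class would be about -36 kcal/mol in place of -23.5 kcal/mol.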